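Start with the structure as drawn, `N[c:1]1[cH:9][cH:4][n:5]([CH3:7])[cH:8]1`. It is a five-membered ring in which N5 carries the methyl group C7. On either side of N5 stand two ring carbons, C4 and C8, each with one hydrogen. C1 bears the amino group and is joined to C8 and to C9, and C9 links C1 back to C4. The product is `N[C:1]1=[CH:9][C@H:4]([CH3:7])[N:5]=[CH:8]1`, in which the methyl carbon is attached to the ring carbon next door.

Reading one drawing against the other gives the bond changes. C7-N5 breaks and C7-C4 forms, so the methyl group moves from the nitrogen to the neighbouring carbon, and C4 becomes a carbon with four single bonds and a defined configuration. The ring bonds rearrange around this. N5-C8 rises to a double bond and C9-C1 rises to a double bond, while C4-C9 drops to a single bond and C1-C8 drops to a single bond. The amino group stays on C1 throughout and takes no part in the bonds that are made or lost.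

For somebody planning chemistry with this ring, the open questions are plain ones. How high is the climb for moving a methyl group from N5 to C4? How does the computed number differ from one level of theory to another? What does the reaction energy come to at each of them?

A word on the convention comes ahead of the energies: unless something else is named, an energy here is an electronic energy at B3LYP-D3(BJ)/def2-SVP in the gas phase, and a barrier is counted from the minimum at the reactant end of the path. The saddle point and the two minima were optimised there, and the other levels are single points on those structures.

For the barriers, with the saddle point and the minima on both sides kept as optimised at B3LYP-D3(BJ)/def2-SVP, the barrier in electronic energy above the minimum at the reactant end of the path in the gas phase comes to 58.5 kcal/mol at B3LYP-D3(BJ)/def2-SVP, 58.9 kcal/mol at B3LYP/def2-SVP, 57.2 kcal/mol at M06-2X/def2-TZVP and 56.6 kcal/mol at ωB97M-V/def2-TZVP.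

The reaction energies come next, in the same order of levels. The geometry's own level gives a 7.6 kcal/mol reaction energy in electronic energy between the minima at the two ends of the path at B3LYP-D3(BJ)/def2-SVP in the gas phase. With the dispersion term left out, the calculation finds a 7.9 kcal/mol reaction energy in electronic energy between the minima at the two ends of the path at B3LYP/def2-SVP//B3LYP-D3(BJ)/def2-SVP in the gas phase. The next level returns a 7.2 kcal/mol reaction energy in electronic energy between the minima at the two ends of the path at M06-2X/def2-TZVP//B3LYP-D3(BJ)/def2-SVP in the gas phase. The remaining one yields a 4.7 kcal/mol reaction energy in electronic energy between the minima at the two ends of the path at ωB97M-V/def2-TZVP//B3LYP-D3(BJ)/def2-SVP in the gas phase.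

Now the shifts in the barrier against the geometry's own level. On the dispersion correction, at B3LYP-D3(BJ)/def2-SVP, in electronic energy, the D3(BJ) dispersion term moves the barrier, counted from the minimum at the reactant end of the path, by 0.4 kcal/mol, which counts as about the same. For the next level, in electronic energy in the gas phase, the change from B3LYP-D3(BJ)/def2-SVP to M06-2X/def2-TZVP//B3LYP-D3(BJ)/def2-SVP lowers the barrier, counted from the minimum at the reactant end of the path, by 1.4 kcal/mol. For the remaining level, in electronic energy in the gas phase, the change from B3LYP-D3(BJ)/def2-SVP to ωB97M-V/def2-TZVP//B3LYP-D3(BJ)/def2-SVP lowers the barrier, counted from the minimum at the reactant end of the path, by 1.9 kcal/mol.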